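Notes to self on this step, reading it from the reactant end. Start where the path starts, with the two partners side by side and every bond still as drawn: `O=[C:8]=[CH:7]C(F)(F)F.COC(=O)OC[CH:3]=[O:1]>>COC(=O)OC[C@@H:3]1[C@H:7](C(F)(F)F)[C:8](=O)[O:1]1`. As drawn, from left to right, this step is a [2+2] cycloaddition of a ketene with a carbonyl compound to a beta-lactone.

Left partner first. `O=[C:8]=[CH:7]C(F)(F)F` is the ketene. C8 is its central carbon, double-bonded to C7 on one side and to an unlabelled oxygen on the other. C7 carries one hydrogen and the trifluoromethyl group, so the carbon with the three fluorines is bonded directly to a reacting atom.

Then the other partner. `COC(=O)OC[CH:3]=[O:1]` is an aldehyde. C3 is its carbonyl carbon, double-bonded to O1, and it carries one hydrogen and a methylene group. That methylene is bonded to the oxygen of a methyl carbonate group. None of the bonds of the carbonate group is on the list of bonds that change, and neither is any bond of the methylene.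

Now the bond changes, one at a time. C7-C3 forms, joining the ketene carbon that bears the trifluoromethyl group to the aldehyde carbon. C8-O1 forms, joining the central ketene carbon to the aldehyde oxygen. Nothing breaks outright. C7-C8 drops to a single bond. C3-O1 drops to a single bond. The oxygen on C8 stays double-bonded to it and ends up as the carbonyl oxygen of the product.

The product is `COC(=O)OC[C@@H:3]1[C@H:7](C(F)(F)F)[C:8](=O)[O:1]1`. It has a four-membered ring of three carbons and one oxygen. Walking round it from C3 leads to C7, then C8, then O1, and back to C3. C3 keeps its hydrogen and the methylene that carries the carbonate. C7 keeps its hydrogen and the trifluoromethyl group. So the two substituted ring carbons are neighbours, and both are drawn as stereocentres. C8 has the carbonyl oxygen as its substituent, and O1 has two ring neighbours, C3 and C8.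

A bond's progress is the share made of its change in Wiberg bond order from end to end of the path; the energies, electronic, in the gas phase, at B3LYP-D3(BJ)/def2-SVP, count from the complex of the two partners. The step has a barrier of 29.6 kcal/mol and a reaction energy of -22.5 kcal/mol. The saddle point in numbers: C7-C3 2.22 Å (bond order 0.34) and C8-O1 1.79 Å (bond order 0.43). There the two forming bonds have come 38% of their way on the mean; in its class, 342 steps computed alike, the median is 34% and eight of ten lie between 29% and 41%: this step lies inside that span. Of these steps the half with a reaction energy of -30.7 kcal/mol or under has its saddle points at a median of 32%, the other half at 36%: 4 points apart, the more downhill half the less far along, but step by step the tie is weak (a correlation of +0.33 between reaction energy and progress; under +0.50): in this class the two halves do not part clearly; this step is of the less downhill half. Three classes, computed alike and ordered by their median reaction energies, each with that median and, behind it, the median of how far the bonds have come at its saddle points: 120 steps of the kind an epoxidation of an alkene by a peracid (the Prilezhaev reaction): -52.6 kcal/mol, 28%; this step's own class, 342 steps: -30.7 kcal/mol, 34%; 34 steps of the kind a Nazarov cyclisation: -2.8 kcal/mol, 45%. A next step of this step's class has 7 points to allow for around the class's median: eight of ten or more of its steps keep within that.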